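In `CC(C)(C)[C:1](c1ccoc1)=[O+:2][BH3-:8]>>CC(C)(C)[C@@H:1](c1ccoc1)[O:2][BH2:8]`, H8-C1 has to be made and B8-H8 has to be broken. The step drawn here, read from left to right, is a hydride shift from boron to carbon in the Lewis adduct of a borane and a carbonyl compound.

The left side, `[BH3-:8][O+:2]=[C:1](c1ccoc1)C(C)(C)C`, is a ketone bound through its oxygen to borane: O2 carries a formal positive charge, and B8, with a formal negative charge, holds H8 and two further hydrogens. C1 is the carbonyl carbon, doubly bonded to O2 and singly bonded to two carbon substituents. One is a tert-butyl group. The other is a furan ring, five-membered with one ring oxygen, joined to C1 through a ring carbon that is separated from that ring oxygen by one further ring carbon. The right side, `[BH2:8][O:2][C@H:1](c1ccoc1)C(C)(C)C`, is an alkoxyborane with no formal charge on any atom. C1-O2 drops to a single bond. C1 carries four different groups, the former H8, O2, the tert-butyl group and the furan ring, and is drawn as a stereocentre of one configuration. O2 bridges C1 and B8, and B8, left with two hydrogens, has three bonds in all.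

Reaction energies are differences between the reactant and the product, each at its lowest located minimum; all energies are electronic energies in the gas phase; the geometries come from B3LYP-D3(BJ)/def2-SVP and stay the same at both levels. From M06-2X/def2-TZVP to ωB97M-V/def2-TZVP this step's reaction energy goes from -35.4 kcal/mol to -33.6 kcal/mol; that is a shift of +1.8 kcal/mol. Among the 253 steps counted for this class, the median shift is +2.2 kcal/mol, with eight of ten between +1.8 kcal/mol and +2.6 kcal/mol; this step, one of those counted, lies at the lower end of that span. With a further step of this class in hand, the estimate of the reaction energy at ωB97M-V/def2-TZVP is the value at M06-2X/def2-TZVP plus 2.2 kcal/mol; 0.4 kcal/mol is the margin, that span's farthest reach from its median; what the margin covers is the shift's spread among the counted steps, not the error of either level. Applied to this step, the rule turns -35.4 kcal/mol into -33.2 kcal/mol (plus 2.2 kcal/mol); the value computed at ωB97M-V/def2-TZVP is -33.6 kcal/mol, 0.4 kcal/mol away, inside the margin.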